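Which bonds have to be made and which broken as you read across `C[Si](C)(C)C/[C:1]([CH-:3][N+:8]#[C:6]C)=[N:7]\C>>C[Si](C)(C)C[c:1]1[cH:3][n:8][c:6](C)[n:7]1C`? As drawn, from left to right, this step is a ring closure of a C-imidoyl nitrile ylide to an imidazole. Start with the answer: C6-N7 is the one new bond, and every pair of atoms joined on the left is still joined on the right. What is the molecule on the left, then? It is an open chain whose reacting part runs N7, C1, C3, N8, C6, with a double bond from N7 to C1 and a triple bond from N8 to C6. Where are the formal charges? C3, which bears a single hydrogen, has the negative one, and N8 has the positive one. And the molecule on the right? It is a neutral five-membered ring made of those same five atoms, closed by C6-N7. What do the other bonds do? Write the ring with alternating single and double bonds and you can see it: C6-N8 drops to a double bond, C1-N7 drops to a single bond, and C3-C1 rises to a double bond. What sits at the two ends of the new bond? C6 carries a methyl group, and N7 carries a methyl group as well. C1 carries a trimethylsilylmethyl group. The two reaction energies told here are taken between the reactant and the product, each at its lowest located minimum, as the product side's energy less the reactant side's; throughout this class one molecule becomes another; the geometries, the harmonic frequencies and the energies all come from one level, B3LYP-D3(BJ)/def2-SVP in the gas phase; free energies are for ideal gases at 298.15 K, each species at 1 atm. This step's reaction energy is -59.1 kcal/mol in electronic energy and -55.1 kcal/mol in free energy: a correction of +4.0 kcal/mol. Zero-point energy and thermal enthalpy give +1.9 kcal/mol of the correction, the entropy term +2.1 kcal/mol. For the 14,077 computed steps of whatever class in which one molecule becomes another, the largest with 26 non-hydrogen atoms, the middle one of the corrections is 0.0 kcal/mol; four in five stay between -1.7 kcal/mol and +2.8 kcal/mol; for a step whose class is not counted, that gives: the electronic reaction energy as it stands, margin 2.8 kcal/mol. In this class by itself 43 steps are counted: a median correction of +4.9 kcal/mol, with four in five from +4.0 kcal/mol to +5.7 kcal/mol; this step lies at the lower end of that range. Knowing the class sharpens the estimate: add 4.9 kcal/mol to the electronic reaction energy of a further step to reach the one in free energy, margin 0.9 kcal/mol, that range's farthest reach from its median; neither margin says how accurate a reaction energy is at this level: each measures the spread of the correction. Worked on this step, the rule by the count of molecules keeps -59.1 kcal/mol; computed: -55.1 kcal/mol; 4.0 kcal/mol apart, outside the count's margin of 2.8 kcal/mol. The class's rule, worked likewise: -59.1 kcal/mol plus 4.9 kcal/mol gives -54.2 kcal/mol, 0.9 kcal/mol from the computed -55.1 kcal/mol, inside the class's margin of 0.9 kcal/mol; on this step the class's rule is the closer of the two.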